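`C/[N+:9]([CH2-:1])=[CH:6]\C#N.Cl[C:7]#[CH:2]`

What does exchanging the chloro group on C7 of the alkyne for a trifluoromethyl group do to its addition to `[CH2-:1]/[N+:9](C)=[CH:6]/C#N`, and what differs at the transition state?

In `[CH2-:1]/[N+:9](C)=[CH:6]/C#N` the nitrogen N9 carries a methyl group and is bonded to the methylene end C1 and to C6, and C6 bears the cyano group. The other partner is `[CH:2]#[C:7]Cl` in the chloro member and `[CH:2]#[C:7]C(F)(F)F` in the trifluoromethyl member. The varied group sits directly on C7, an atom that gains a bond, and the other alkyne carbon, C2, carries hydrogen. Two bonds form, C1-C7 and C6-C2. C2-C7 is drawn triple in the alkyne and double in the product, and N9-C6 goes from double to single. That product is `CN1CC(Cl)=C[C@@H]1C#N` or `CN1CC(C(F)(F)F)=C[C@H]1C#N`, a five-membered ring that keeps the varied group on its double bond.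

The forecaster reasoned that the trifluoromethyl group would polarise the alkyne strongly toward nucleophilic attack, with no lone pair to push density back into the triple bond. It expected the chlorine lone pairs to feed back into the pi system and to leave that alkyne only mildly activated. The forecaster concluded that the trifluoromethyl alkyne would react with the lower barrier. It expected that advantage to be trimmed by a regiochemical mismatch at C7 and by the greater size of the group.

Barriers are counted from the separated molecules; unless something else is named they are given in electronic energy, in the gas phase, at ωB97M-V/def2-TZVP//B3LYP-D3(BJ)/def2-SVP. On the order of the two members, the blind forecast that the trifluoromethyl member would have the lower barrier holds: the barrier in electronic energy above the separated molecules at ωB97M-V/def2-TZVP//B3LYP-D3(BJ)/def2-SVP in the gas phase for the trifluoromethyl member, -3.3 kcal/mol, is lower than that for the chloro member, 2.4 kcal/mol. The blind forecast of 2.0 kcal/mol for the gap by which the trifluoromethyl member would lie below the other, both barriers taken in electronic energy above the separated molecules at ωB97M-V/def2-TZVP//B3LYP-D3(BJ)/def2-SVP in the gas phase, came out 3.7 kcal/mol too small. Set side by side, the barrier in electronic energy above the separated molecules at ωB97M-V/def2-TZVP//B3LYP-D3(BJ)/def2-SVP in the gas phase of the chloro member lies 5.7 kcal/mol above that of the trifluoromethyl member. For the same two structures, the barrier in electronic energy above the separated molecules at B3LYP-D3(BJ)/def2-SVP in the gas phase for the trifluoromethyl member, -5.8 kcal/mol, is lower than that for the chloro member, 0.0 kcal/mol.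

Now the transition states. By bond order is meant the Wiberg bond order in the IAO basis, by charge the IAO charge, at B3LYP-D3(BJ)/def2-SVP. The transition state is early in both members. The bond to ask about next is C1-C7, which reaches the carbon carrying the varied group; its partner is C6-C2. C1-C7 and C6-C2 are about equally far along at the transition state of the chloro member, and at the transition state of the trifluoromethyl member, C6-C2 and C1-C7 are about equally far along. Placing the two forming bonds against each other gives a single measure for each member: the synchronicity at the transition state of the chloro member, 0.91, is smaller than that at the transition state of the trifluoromethyl member, 1.00. The two members are about the same in the mean share of their change in bond order that the two forming bonds have made, the charge on C6, the charge on C1 and the charge on C7, all at the transition state. The step ends at the ring product, and the reaction energy in electronic energy between the separate, relaxed molecules of the two sides at ωB97M-V/def2-TZVP//B3LYP-D3(BJ)/def2-SVP in the gas phase for the trifluoromethyl member, -83.9 kcal/mol, and that for the chloro member, -84.3 kcal/mol, are about the same.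

The remaining reacting carbon is C2, at the end of the alkyne away from the varied group. The charge on C2 at the transition state of the chloro member, -0.25 e, is more negative than that at the transition state of the trifluoromethyl member, -0.17 e. Does the charge on C2 go along with the barrier in this pair?

In this pair the lower barrier in electronic energy above the separated molecules at ωB97M-V/def2-TZVP//B3LYP-D3(BJ)/def2-SVP in the gas phase goes with the less negative charge on C2 at the transition state.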